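The forecaster thought first of the boron on seeing these structures. I set them down here: `C[B:3](C)[CH2:1][C:8](c1cc(F)cc(F)c1)=[O:9]>>C[B:3](C)[O:9][C:8](c1cc(F)cc(F)c1)=[CH2:1]`. The step drawn here, read from left to right, is a 1,3-shift of boron from carbon to oxygen in an alpha-boryl ketone.

What stands on the left? B3 carries two methyl groups and one further carbon, C1. C1 is a methylene carbon joined to C8. C8 holds O9 through a double bond and carries a phenyl ring with two fluorine atoms. What stands on the right? B3 still carries its two methyl groups, and its third bond goes to O9. C1 is a methylene end, double-bonded to C8. C8 keeps the ring. Now I list the changes. B3-O9 forms. B3-C1 breaks. C1-C8 rises to a double bond. C8-O9 drops to a single bond. That much is plain from the drawing. I commit to it and move on.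

Next comes the forecaster's reasoning, step by step. The forecaster judged the boron strongly electron-deficient. It reasoned that the lone pair on O9 would be attracted to that boron from the start. The forecaster pictured B3, C1, C8 and O9 all involved at once. It expected the carbon-boron bond to loosen as the empty orbital on boron reached toward the oxygen. It reasoned that this vacant orbital would lower the cost of the migration. That was its route to a barrier. The forecaster argued that a much stronger boron-oxygen bond would make the step clearly downhill. It concluded that the transition state should be early and should resemble the reactant. The boron-carbon bond should be stretched only modestly. The boron-oxygen bond should stay clearly longer than in the product. The forecaster expected the two partial bonds to be of similar length.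

I have the reasoning. Now I turn to the calculation, and I take one question at a time.

The level is PBE0-D3(BJ)/def2-TZVP//B3LYP-D3(BJ)/def2-SVP in the gas phase and the energies are given in free energy (harmonic, 1 M), unless something else is named; a barrier is counted from the minimum at the reactant end of the path.

How high is the climb? The calculation gives an 8.8 kcal/mol barrier in free energy (harmonic, 1 M) above the minimum at the reactant end of the path at PBE0-D3(BJ)/def2-TZVP//B3LYP-D3(BJ)/def2-SVP in the gas phase. The blind forecast of 12.0 kcal/mol for the barrier in free energy (harmonic, 1 M) above the minimum at the reactant end of the path at PBE0-D3(BJ)/def2-TZVP//B3LYP-D3(BJ)/def2-SVP in the gas phase came out 3.2 kcal/mol too high.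

What separates the two ends? Here I find a reaction energy of -16.0 kcal/mol in free energy (harmonic, 1 M) between the minima at the two ends of the path at PBE0-D3(BJ)/def2-TZVP//B3LYP-D3(BJ)/def2-SVP in the gas phase.

Energy is settled, so I go to the geometry. I begin with the breaking bond. I start at the reactant end, where the optimised structure has B3-C1 at 1.60 Å at the reactant end of the path. Next comes B3-C1 at 1.88 Å at the transition state. The forecast of 1.80 Å for B3-C1 came out 0.08 Å too short, which counts as a hit.

Now the forming bond. I take the product end for it, where the optimised structure has B3-O9 at 1.38 Å at the product end of the path. Next comes B3-O9 at 1.57 Å at the transition state. The forecast of 1.85 Å for B3-O9 came out 0.28 Å too long. The two partial bonds differ more in length than the forecaster expected, with B3-O9 the shorter.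

One question remains: how far has each bond come at the saddle point? I need the definitions for that. The bond orders are of Wiberg's kind, in the IAO basis and the charges are IAO charges, at B3LYP-D3(BJ)/def2-SVP.

I check the atoms at both points. The reactant end carries B3 with a charge of 0.37 e at the reactant end of the path and O9 with a charge of -0.41 e. The saddle point carries B3 with a charge of 0.33 e at the transition state and O9 with a charge of -0.36 e. For the methylene carbon I read C1 with a charge of -0.43 e at the reactant end of the path and C1 with a charge of -0.43 e at the transition state.

Now the bonds themselves. The saddle point shows B3-O9 with a bond order of 0.71 and B3-C1 with a bond order of 0.55. Beside them I find C1-C8 with a bond order of 1.30 and C8-O9 with a bond order of 1.32. I want progress, so I take the two bonds drawn as forming and breaking. B3-O9 has covered 59% of the way to its product bond order. B3-C1 has covered 42% of the way to its product bond order. At the transition state, B3-O9 is further along than B3-C1. The pair gives a synchronicity of 0.84 at the transition state. The two forming and breaking bonds have made 50% of their change in bond order on average at the transition state. The blind forecast that the transition state would be early does not hold: this is a central transition state.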